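A: Read the groups off `[H]/N=[CH:4]/[C:5](C)=[C:3](/N)[O:2]C`. C3 carries an amino group and the methoxy oxygen O2. C5 carries a methyl group and the imine carbon C4. C4 is double-bonded to a nitrogen that bears one hydrogen.

B: And the products?

A: They are `[H]/N=[CH:4]/[O:2]C` and `C[C:5]#[C:3]N`. O2 is bonded to C4 in one of them, and C3 and C5 are joined by a triple bond in the other.

B: Which bonds have to change, then?

A: C4-O2 forms. C5-C4 breaks. C3-O2 breaks. The four reacting atoms C3, O2, C4 and C5 make a ring of four atoms at the transition state.

B: What would one say about it from the drawing alone?

A: The forecaster reasoned that the amino group would feed electrons into C3 as O2 pulls off. It thought that this support should make the carbon-oxygen cleavage the easier of the two breaks. The forecaster judged that the carbon-carbon link would have no such push. It therefore expected a strongly stretched carbon-oxygen contact at the saddle point, and it expected a carbon-carbon bond stretched to a lesser degree.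

B: How long are the three contacts in the calculated geometry?

A: The calculation gives lengths of 1.64 Å for C4-O2 and 1.58 Å for C5-C4 and 2.17 Å for C3-O2 at the transition state.

B: How do the two length guesses stand against that?

A: For the carbon-carbon bond, the forecast of 1.76 Å for C5-C4 came out 0.18 Å too long. For the carbon-oxygen bond, the forecast of 2.02 Å for C3-O2 came out 0.15 Å too short, which counts as a hit.

B: Lengths are one measure. I want the bond orders as well, with a definition.

A: A word on terms: by bond order is meant the Wiberg bond order in the IAO basis, by charge the IAO charge, at B3LYP-D3(BJ)/def2-SVP on the data set's geometries. With that, the calculation finds that the bond order of C5-C4 at the transition state, 0.82, is larger than that of C3-O2, 0.20.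

B: And as shares of each bond's own change?

A: On how far each has come: C3-O2 stands at 80% of its change in bond order at the transition state, and C5-C4 stands at 18% of its change in bond order. On which of the two is further along: the blind forecast that C3-O2 would be further along than C5-C4 at the transition state holds: at the transition state, C3-O2 is further along than C5-C4.

B: Where is the new bond to oxygen?

A: The calculation gives a C4-O2 bond order of 0.60 at the transition state, and C4-O2 stands at 55% of its change in bond order. The carbon pair of the coming alkyne shows a C3-C5 bond order of 1.94.

B: Does oxygen hold charge in that ring?

A: The calculation has O2 with a charge of -0.48 e, beside C3 with a charge of 0.19 e.

B: Which side does the saddle point look like overall?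

A: By the calculation, on average the three forming and breaking bonds stand at 51% of their change in bond order, and the saddle point is central.

B: Now the height. What did the forecaster think?

A: The forecaster argued that a four-membered ring with carbon-carbon cleavage should be costly. It also expected that making an alkyne from an alkene would add to the cost.

B: Give me the conventions before any energy.

A: For the energies, what follows is electronic energy at B3LYP-D3/TZVP in the gas phase wherever nothing else is named, with each barrier counted from the reactant as the data set optimised it on its own. The energies are the RGD1 data set's own, at B3LYP-D3/TZVP; the set assigned the saddle point to this reaction with a trained classifier and reports no path followed from it at a DFT level; bond orders and charges are ours, at B3LYP-D3(BJ)/def2-SVP on the data set's geometries.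

B: So how high is it?

A: The calculation gives a barrier of 82.9 kcal/mol in electronic energy at B3LYP-D3/TZVP in the gas phase (above the reactant as the data set optimised it on its own). On the height: the blind forecast of 48.0 kcal/mol for the barrier in electronic energy at B3LYP-D3/TZVP in the gas phase (above the reactant as the data set optimised it on its own) came out 34.9 kcal/mol too low.

B: How do the two sides compare?

A: The calculation gives a reaction energy of 36.8 kcal/mol in electronic energy at B3LYP-D3/TZVP in the gas phase (between the molecules of the two sides, each as the data set optimised it on its own).

B: And the way back?

A: For the back reaction the calculation gives a reverse barrier of 46.1 kcal/mol in electronic energy at B3LYP-D3/TZVP in the gas phase (above the separate products, each as the data set optimised it on its own).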